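`C/[N+:1]([CH2-:7])=[CH:3]/C#N.C[C:2]#[CH:6]`

As drawn, a cyano group stands on C3 and a methyl group on N1 of one partner, and a methyl group stands on C2 of the other: `C/[N+:1]([CH2-:7])=[CH:3]/C#N.C[C:2]#[CH:6]>>C[N:1]1[CH2:7][CH:6]=[C:2](C)[C@@H:3]1C#N`. As drawn, from left to right, this step is a 1,3-dipolar cycloaddition of an azomethine ylide to an alkyne.

In the left-hand partner, three atoms make up the reacting unit. N1 sits at its centre, carries the formal positive charge and bears a methyl group outside the unit. C7 is a methylene end with the formal negative charge, attached to N1 by a single bond as drawn. C3 is the other end: it bears one hydrogen and the cyano group, and it is double-bonded to N1. The second partner is a terminal alkyne of three carbons. C6 is its terminal carbon and bears one hydrogen, C2 is its internal carbon and bears the methyl group, and a triple bond joins the two.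

Two bonds form in this step, and they link the two ends of the reacting unit to the two alkyne carbons. C3-C2 forms between the carbon that bears the cyano group and the carbon that bears the methyl group. C7-C6 forms between the methylene end and the terminal alkyne carbon. The product holds a new five-membered ring of N1, C7, C6, C2 and C3. C2-C6 stands in that ring as a double bond, with the methyl group on C2 and one hydrogen on C6, and N1-C3 has dropped to a single bond. N1 is a neutral ring nitrogen with its methyl group, and C3 is a stereocentre, drawn with one defined configuration, that bears the cyano group and one hydrogen.

Barriers from the complex of the two partners, in electronic energy, in the gas phase, on geometries optimised at B3LYP-D3(BJ)/def2-SVP. From the separated molecules this step's barrier at B3LYP-D3(BJ)/def2-SVP reads 1.9 kcal/mol; they first bind to a complex 6.2 kcal/mol below them, and from that complex the barriers here are counted. The depth of the complex is no sharp number here: in a double-zeta basis close partners borrow each other's basis functions, and that lowers both the complex and the transition state by a few kcal/mol against the separated molecules. 8.1 kcal/mol at B3LYP-D3(BJ)/def2-SVP, 9.5 kcal/mol at ωB97M-V/def2-TZVP: this step's barrier moves by +1.4 kcal/mol between the two. Over 137 steps of the class, computed alike, that change has a median of +1.1 kcal/mol; its middle eight tenths run from 0.0 kcal/mol to +1.7 kcal/mol: this step lies inside that span. A next step of this class computed alike: its barrier at B3LYP-D3(BJ)/def2-SVP plus the class's median, give or take 1.1 kcal/mol, is what to expect at ωB97M-V/def2-TZVP: it held in eight of ten or more of these steps. This step's own sum, 9.2 kcal/mol, misses its barrier at ωB97M-V/def2-TZVP by 0.3 kcal/mol: within the allowance; with nothing added the two barriers lie 1.4 kcal/mol apart; this step is one of the 137 steps counted.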